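`FC(F)(F)O[C:3]1=[C:2](Cl)[C:4](=[O:5])[C:1](=[O:10])[O:7]1>>[O+:10]#[C-:1].FC(F)(F)O[C:3](=[O:7])[C:2](Cl)=[C:4]=[O:5]`

`CC(=O)c1ccc([C:3]2=[C:2](Cl)[C:4](=[O:5])[C:1](=[O:10])[O:7]2)cc1>>CC(=O)c1ccc([C:3]([C:2](Cl)=[C:4]=[O:5])=[O:7])cc1.[C-:1]#[O+:10]`

The pair shown is made of two reactions of a single class: each time, from left to right as drawn, a loss of carbon monoxide from a furan-2,3-dione to an alpha-oxoketene.

The trifluoromethoxy member and the 4-acetylphenyl member differ at one place: the group on C3 is a trifluoromethoxy group in the one and a 4-acetylphenyl group in the other. The left-hand side of each reaction holds one molecule, with a ring of five atoms: C1, C4, C2, C3 and O7. O5 is the carbonyl oxygen on C4, and O10 the carbonyl oxygen on C1. The right-hand side holds two molecules: carbon monoxide, made up of C1 and O10, and an alpha-oxoketene, with the open chain O7, C3, C2, C4, O5. In both members, two bonds are gone, O7-C1 and C1-C4, and the ring is gone with them. No two atoms that are unbonded on the left-hand side are bonded on the right-hand side. The remaining changes are in the order of bonds already present: O7-C3 rises to a double bond, C4-C2 rises to a double bond and C1-O10 rises to a triple bond, while C2-C3 drops to a single bond. The varied group stands on C3 on both sides, bonded through its oxygen in the trifluoromethoxy member and through a phenyl ring carbon in the 4-acetylphenyl member, whose acetyl group is para to C3. C3 is itself an atom whose bond orders change, and it is next to O7, an atom of a breaking bond.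

Gas phase and electronic energy are common to the four reaction energies; reactants and products keep the structures optimised at B3LYP-D3(BJ)/def2-SVP, at whichever level their energy is computed; lower means more negative or less positive, and a lower member is named only where the two differ by more than 1.0 kcal/mol; either member's reaction energy is a difference between the separate, relaxed molecules of the two sides: right-hand side less left-hand side.

The trifluoromethoxy member's reaction energy at M06-2X/def2-TZVP amounts to 3.8 kcal/mol, the 4-acetylphenyl member's to 21.5 kcal/mol; the two differ by 17.7 kcal/mol, with the trifluoromethoxy member the lower.

For the reaction energy at ωB97M-V/def2-TZVP the calculation returns 3.4 kcal/mol for the trifluoromethoxy member and 20.1 kcal/mol for the 4-acetylphenyl member; the trifluoromethoxy member's reaction energy is the lower of the two, by 16.7 kcal/mol.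

Subtracting the trifluoromethoxy member's reaction energy from the 4-acetylphenyl member's gives the energy of a formal exchange: the 4-acetylphenyl member's reaction forwards, the trifluoromethoxy member's backwards.

Between M06-2X/def2-TZVP and ωB97M-V/def2-TZVP the shifts in reaction energy are -0.4 kcal/mol for the trifluoromethoxy member, -1.4 kcal/mol for the 4-acetylphenyl member: the difference goes from +17.7 kcal/mol to +16.7 kcal/mol, a change of 1.0 kcal/mol.

From 284 reactions of this class 391 pairs were formed and counted: the median sizes are 0.7 kcal/mol for the shift of a reaction energy and 0.2 kcal/mol for the change of a difference; in eight pairs out of ten the change stays at 0.8 kcal/mol or less; a lower member is named at M06-2X/def2-TZVP in 229 pairs; at ωB97M-V/def2-TZVP that member stays lower in 212, gives way in none, and the call is too close in 17; this pair was itself counted for the class.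

If a further pair from the class is to be judged, estimate the difference at ωB97M-V/def2-TZVP by the one at M06-2X/def2-TZVP; eight times out of ten the two lie within 0.8 kcal/mol; the ranking is kept in 212 of 229 ranked pairs; a difference changes by 0.2 kcal/mol in the median, a reaction energy on its own shifts by 0.7 kcal/mol: at least twice as much; the counts compare one setting with the other and give no verdict on either level.

In this pair the difference changes by 1.0 kcal/mol, outside the rule's 0.8 kcal/mol; and the trifluoromethoxy member keeps the lower reaction energy from M06-2X/def2-TZVP to ωB97M-V/def2-TZVP.

How often such an estimate holds was counted on some computed cases of the class; for further cases it may hold less often.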